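`Cl[C:7]([CH:4]=[CH2:6])=[CH2:3].C1CC1[CH:2]=[O:1]`

Bonds to make and break, by label: C3-C2 forms and C6-O1 forms, and these two new bonds close the ring. Nothing is cut outright as drawn; the rest is a reshuffle of double bonds. C3-C7 drops to a single bond, C4-C6 drops to a single bond, C2-O1 drops to a single bond, and C7-C4 rises to a double bond. Six atoms carry all of this: C3, C7, C4 and C6 from one molecule, C2 and O1 from the other.

The four-carbon partner is the diene `[CH2:6]=[CH:4][C:7](=[CH2:3])Cl`, an open chain. C3 and C6 are its two methylene ends, and C7 and C4 are its two inner carbons. C7 carries the chlorine and C4 carries one hydrogen, which puts the halogen directly on a reacting atom, bonded to the inner carbon C4 and the end carbon C3.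

The other molecule is the aldehyde `[O:1]=[CH:2]C1CC1`. Its carbonyl carbon is C2 and its oxygen is O1. C2 bears one hydrogen and a cyclopropyl group, a three-membered ring attached directly to a reacting atom. That ring has no bond on the list of changes and stays intact.

The product is `Cl[C:7]1=[CH:4][CH2:6][O:1][C@@H:2](C2CC2)[CH2:3]1`, a single molecule with no atoms lost. Its new ring has six members, running O1, C2, C3, C7, C4, C6 and back to O1: one oxygen and five carbons. The double bond of this ring lies between C7 and C4. The chlorine stays on C7, now a ring carbon of that double bond, and C4 keeps its one hydrogen. C3 is now a methylene between C2 and C7, and C6 a methylene between C4 and O1. The cyclopropyl group stays on C2, which is now a stereocentre bonded to O1, C3, the cyclopropyl group and one hydrogen.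

For this reaction's class there is a card, counted over 30 reactions that we computed ourselves; as drawn, each is a hetero-Diels-Alder reaction of a diene with a heterodienophile, and each has a path that joins its two ends; all of them are computed here along the path that takes the endo approach, and pair a 2-substituted open-chain diene with an aliphatic aldehyde. Energies are electronic energies at ωB97M-V/def2-TZVP//B3LYP-D3(BJ)/def2-SVP in the gas phase; a barrier counts from the separated molecules. On the card the middle eight tenths of the barriers run from 19.1 kcal/mol to 29.4 kcal/mol, around a median of 27.0 kcal/mol. The card's test on itself: each member is left out in turn and given the median of the others; the mean absolute error is 2.6 kcal/mol, and 60% of the estimates lie within two kcal/mol. For this reaction the estimate, the median of the other members, is 27.0 kcal/mol. The calculation gives a barrier of 27.1 kcal/mol. Against the card's middle eight tenths this barrier lies inside the span. At 0.1 kcal/mol too low, the estimate's miss is smaller than the card's mean error of 2.6 kcal/mol. At the saddle point, C3-C2 measures 2.03 Å to 2.10 Å in eight of ten of the card's reactions, 2.06 Å by the card's estimate and 2.05 Å in the calculation; C6-O1 measures 1.95 Å to 2.04 Å in eight of ten of the card's reactions, 2.00 Å by the card's estimate and 2.00 Å in the calculation. Judged by how far the bond changes have come, the transition state is central.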